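The structures as drawn are `C/[N+:6]([O-:3])=[CH:7]/c1ccc(F)cc1.C/[CH:8]=[CH:2]\C=O>>C[N:6]1[O:3][C@@H:8](C)[C@@H:2](C=O)[C@H:7]1c1ccc(F)cc1`. In the left-hand molecule N6 carries a methyl group and O3, with a formal positive charge on N6 and a formal negative charge on O3. Its neighbour C7 carries a fluorophenyl ring and one hydrogen. In the other molecule C2 carries the formyl group, C8 carries a methyl group, and these two carbons share a double bond.

As drawn, from left to right, this step is a 1,3-dipolar cycloaddition of a nitrone to an alkene.

Which bonds must change? Two bonds form, C7-C2 and O3-C8. C7-N6 drops to a single bond, and C2-C8 drops to a single bond. In the product N6, O3, C8, C2 and C7 make up one ring of five atoms. The transition state on this path is exo, with the formyl group s-trans to the reacting C2-C8 double bond, and there the reacting atoms form a ring of five atoms.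

That leaves the energy of this one saddle point open. How high is it, from which starting point is that height counted, and what becomes of it at other levels?

How high is it? One convention comes before any number: energies are given in electronic energy at ωB97M-V/def2-TZVP//B3LYP-D3(BJ)/def2-SVP in the gas phase and a barrier is counted from the separated molecules, unless something else is named. On that footing the step has an 8.8 kcal/mol barrier above the separated molecules, in electronic energy at ωB97M-V/def2-TZVP//B3LYP-D3(BJ)/def2-SVP in the gas phase.

Is there another starting point? The same saddle point carries an 18.0 kcal/mol barrier above the complex of the two partners, in electronic energy at ωB97M-V/def2-TZVP//B3LYP-D3(BJ)/def2-SVP in the gas phase.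

How far apart do the two zeros lie at the level of the geometries? Counted from the complex of the two partners the barrier in electronic energy at B3LYP-D3(BJ)/def2-SVP in the gas phase is 10.5 kcal/mol higher than counted from the separated molecules. The depth of the complex is no sharp number here: in a double-zeta basis close partners borrow each other's basis functions, and that lowers both the complex and the transition state by a few kcal/mol against the separated molecules.

What becomes of the barrier when the structures stay as they are and only the energy is taken anew? The barrier in electronic energy above the separated molecules in the gas phase, always with the saddle point and the minima on both sides as optimised at B3LYP-D3(BJ)/def2-SVP, comes to 6.4 kcal/mol at B3LYP-D3(BJ)/def2-SVP, 5.7 kcal/mol at B3LYP-D3(BJ)/6-31G(d), 5.3 kcal/mol at M06-2X/6-31G(d), 11.7 kcal/mol at ωB97X-D/def2-TZVP and 8.8 kcal/mol at ωB97M-V/def2-TZVP.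

How does each of these stand against the level of the geometries? To begin, with B3LYP-D3(BJ)/def2-SVP as the reference, B3LYP-D3(BJ)/6-31G(d)//B3LYP-D3(BJ)/def2-SVP moves the barrier, counted from the separated molecules, by no more than 0.7 kcal/mol, in electronic energy in the gas phase: the two values count as about the same. Next, with B3LYP-D3(BJ)/def2-SVP as the reference, M06-2X/6-31G(d)//B3LYP-D3(BJ)/def2-SVP gives a barrier, counted from the separated molecules, that is 1.1 kcal/mol lower, in electronic energy in the gas phase. And with B3LYP-D3(BJ)/def2-SVP as the reference, ωB97X-D/def2-TZVP//B3LYP-D3(BJ)/def2-SVP gives a barrier, counted from the separated molecules, that is 5.3 kcal/mol higher, in electronic energy in the gas phase.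

Where does the step lead? The path ends at the ring `C[C@@H]1ON(C)[C@H](c2ccc(F)cc2)[C@@H]1C=O`. The step has a -18.6 kcal/mol reaction energy between the minima at the two ends of the path, in electronic energy at ωB97M-V/def2-TZVP//B3LYP-D3(BJ)/def2-SVP in the gas phase. The same path carries a -9.1 kcal/mol reaction energy between the minima at the two ends of the path, in electronic energy at B3LYP-D3(BJ)/def2-SVP in the gas phase.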